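The trifluoromethyl member: `C[C:1]1=[C:6](C(F)(F)F)[C:4](=[O:3])[C:5](=[O:7])[O:8]1>>C[C:1]([C:6](C(F)(F)F)=[C:4]=[O:3])=[O:8].[C-:5]#[O+:7]`
The fluoro member: `C[C:1]1=[C:6](F)[C:4](=[O:3])[C:5](=[O:7])[O:8]1>>C[C:1]([C:6](F)=[C:4]=[O:3])=[O:8].[C-:5]#[O+:7]`

The two reactions drawn here belong to one class: read from left to right, each is a loss of carbon monoxide from a furan-2,3-dione to an alpha-oxoketene.

Same in both: a five-membered ring of C1, C6, C4, C5 and O8, with O8 as the ring oxygen, bonded to C1 and C5. C1 carries a methyl group and is double-bonded to C6. C4 and C5 are neighbouring carbonyl carbons, C4 with O3 and C5 with O7.

The bond changes are also shared by the trifluoromethyl member and the fluoro member. O8-C5 breaks and C5-C4 breaks, which opens the ring and releases C5 with O7 as carbon monoxide. No bond forms between atoms that were apart. In the remaining chain, O8-C1 rises to a double bond, C6-C1 drops to a single bond and C4-C6 rises to a double bond; in the carbon monoxide, C5-O7 rises to a triple bond.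

The one group that changes sits on C6: a trifluoromethyl group in the trifluoromethyl member, a fluorine atom in the fluoro member. C6 belongs to neither breaking bond. It is directly bonded to C4, an atom that loses a bond.

Besides carbon monoxide, each reaction gives an open chain: C1 is now a ketone carbon bearing the methyl group, and C6 keeps the changed group and is the substituted carbon of the ketene C6, C4, O3.

Both kinds of energy rest on the geometries computed at B3LYP-D3(BJ)/def2-SVP, and the harmonic frequencies are computed there too; two barriers that lie 1.0 kcal/mol or less apart count as too close to call; the zero of both barriers is the reactant at its lowest located minimum; the barriers are told at B3LYP-D3(BJ)/def2-SVP, in the gas phase, all of them; to get the zero-point-corrected energy, the harmonic vibrations' zero-point energy is added to the electronic energy.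

The barriers in electronic energy are 28.3 kcal/mol for the trifluoromethyl member and 31.5 kcal/mol for the fluoro member: the trifluoromethyl member has the lower one, by 3.2 kcal/mol.

For the trifluoromethyl member the barrier in the zero-point-corrected energy is 25.6 kcal/mol, for the fluoro member it is 28.4 kcal/mol; the gap is 2.8 kcal/mol, and the lower barrier is the trifluoromethyl member's.

Going from electronic energy to the zero-point-corrected energy, the barrier of the trifluoromethyl member moves by -2.7 kcal/mol, that of the fluoro member by -3.1 kcal/mol; the gap, the fluoro member's barrier less the trifluoromethyl member's, goes from +3.2 kcal/mol to +2.8 kcal/mol: a move of 0.4 kcal/mol.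

Among 345 counted pairs that 238 reactions of the class form, the sizes of the moves have these medians: 2.8 kcal/mol for a barrier, 0.1 kcal/mol for a gap; for eight of ten gaps the move is 0.2 kcal/mol or less; 196 of the pairs have a gap that is called in electronic energy: in the zero-point-corrected energy the order is kept in 191 of these, turned round in none and too close to call in 5; the count holds this pair too.

With a further pair of the class in view, the gap in electronic energy stands for the gap in the zero-point-corrected energy, give or take 0.2 kcal/mol in eight cases of ten; a single barrier is another matter: its median move, 2.8 kcal/mol, is at least twice the gap's, 0.1 kcal/mol; the 0.2 kcal/mol comes from the spread of the gaps' moves and holds nothing of the error of the harmonic treatment.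

The gap of this pair moves by 0.4 kcal/mol, which lies beyond the 0.2 kcal/mol of eight in ten; the pair's order holds: the trifluoromethyl member has the lower barrier in electronic energy and in the zero-point-corrected energy.

How often such an estimate holds was counted on some computed cases of the class; for further cases it may hold less often.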